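Note to self on one azide step, forecast first. The forecaster could see the structures, the bonds that change, the level, the medium and what was asked. It could see no number from the calculation: no energy, no length, no bond order. The step as drawn is `FC(F)(F)c1cccc([N:9]=[N+:8]=[N-:3])c1.C[CH:4]=[CH2:1]>>C[C@H:4]1[N:3]=[N:8][N:9](c2cccc(C(F)(F)F)c2)[CH2:1]1`.

The step drawn here, read from left to right, is a 1,3-dipolar cycloaddition of an azide to an alkene.

Partner A is `[N-:3]=[N+:8]=[N:9]c1cccc(C(F)(F)F)c1`, which bears N3, N8 and N9, and partner B is `[CH2:1]=[CH:4]C`, which bears C1 and C4.

Reading the drawing: the aryl ring, with its trifluoromethyl group at the meta position, hangs on N9. N8 stands in the middle of the azide, and N3 is its terminal nitrogen. In partner B, C1 is the methylene end and C4 carries the methyl group. The new bonds are N9-C1 and N3-C4, and these two bonds close a ring of five atoms: N3, N8, N9, C1 and C4. C1-C4 drops to a single bond. N9-N8 drops to a single bond too.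

Now the forecaster's reasoning, from those structures alone. The forecaster reasoned that partner B had no strong electronic match with the azide. It thought the trifluoromethyl group would help the interaction only slightly from the meta position. The forecaster inferred a figure for the barrier from those two points. For the geometry, the forecaster expected the two forming bonds to differ in length at the transition state. It reasoned that N9 would be the less reactive end of the azide. N9-C1 was expected to be the longer bond, and N3-C4 was expected to be the shorter one. The forecaster pictured both bonds as still long at the transition state. It reasoned that making two new bonds from two pi bonds would release appreciable energy. It concluded that the transition state would be early.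

Then the calculation. The saddle point comes with a single imaginary frequency of 357i cm-1, and the path has a single stage.

Start with the aryl nitrogen and its carbon. The optimised geometry carries N9-C1 at 2.18 Å at the transition state. The forecast of 2.35 Å for N9-C1 was 0.17 Å too long. The bond to the methyl-bearing carbon comes in with N3-C4 at 2.13 Å. The forecast of 2.15 Å for N3-C4 was 0.02 Å too long, which counts as a hit. Setting the pair side by side, N3-C4 at the transition state, 2.13 Å, is shorter than N9-C1, 2.18 Å. For scale, the finished ring has N9-C1 at 1.46 Å at the product end of the path and N3-C4 at 1.49 Å. The motion in the imaginary mode belongs in these notes as well. Of the stretching of the two forming bonds in the imaginary mode, N9-C1 makes up 37%; of the stretching of the two forming bonds in the imaginary mode, N3-C4 makes up 63%.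

Bond orders now, with a word on terms: by bond order is meant the Wiberg bond order in the IAO basis, by charge the IAO charge, at B3LYP-D3(BJ)/def2-SVP. The forming bonds stand at a bond order of 0.31 for N9-C1 at the transition state and a bond order of 0.36 for N3-C4. Among the bonds already present in the partners, the calculation has a bond order of 1.39 for N9-N8, a bond order of 1.55 for C1-C4 and a bond order of 2.08 for N3-N8. How far have the forming bonds come? N9-C1 has made 32% of its change in bond order, and N3-C4 has made 37% of its change in bond order. The two forming bonds have made 34% of their change in bond order on average, with a synchronicity of 0.93 at the transition state. The blind forecast that the transition state would be early holds: the saddle point is early.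

What do the orbitals and charges look like? For the azide partner the calculation places the HOMO of partner A at -6.8 eV at B3LYP-D3(BJ)/def2-SVP and the LUMO of partner A at -1.6 eV at B3LYP-D3(BJ)/def2-SVP. The other partner has the HOMO of partner B at -7.0 eV at B3LYP-D3(BJ)/def2-SVP and the LUMO of partner B at 0.4 eV at B3LYP-D3(BJ)/def2-SVP. Across the two partners, the gap from the HOMO of partner A to the LUMO of partner B at B3LYP-D3(BJ)/def2-SVP, 7.2 eV, is larger than the gap from the HOMO of partner B to the LUMO of partner A at B3LYP-D3(BJ)/def2-SVP, 5.4 eV. As for charge, partner A has taken up 0.11 e of charge at the transition state, and partner B has given up 0.11 e of charge at the transition state. Two atoms are worth keeping here, the pair that makes up one forming bond. N9 carries -0.25 e on N9 at the reactant end of the path and -0.18 e on N9 at the transition state. C1 carries -0.30 e on C1 at the reactant end of the path and -0.24 e on C1 at the transition state.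

Energies come at the end of these notes. What follows is electronic energy at ωB97M-V/def2-TZVP on geometries from B3LYP-D3(BJ)/def2-SVP in the gas phase, with each barrier counted from the separated molecules, wherever nothing else is named. Across the whole step the calculation finds a -32.4 kcal/mol reaction energy at ωB97M-V/def2-TZVP//B3LYP-D3(BJ)/def2-SVP in the gas phase, in electronic energy, between the separate, relaxed molecules of the two sides. The climb can be split into the distortion of each partner and their interaction. The 22.1 kcal/mol of electronic energy to distort partner A, the 6.4 kcal/mol of electronic energy to distort partner B and the electronic interaction energy of -15.1 kcal/mol between them add up to the barrier of 13.4 kcal/mol in electronic energy above the separated molecules at B3LYP-D3(BJ)/def2-SVP in the gas phase. A quick check on the medium comes here. The barrier, counted from the separated molecules, rises by 1.1 kcal/mol on the way from the gas phase into a conductor-like polarizable continuum model of acetonitrile, at B3LYP-D3(BJ)/def2-SVP, in electronic energy. The barrier, counted from the separated molecules, moves by 0.9 kcal/mol on the way from the gas phase into the SMD (solvation model based on density) continuum model of toluene, at B3LYP-D3(BJ)/def2-SVP, in electronic energy: the two values count as about the same.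

Last, the height of the climb itself, back in the gas phase. On the geometries optimised at B3LYP-D3(BJ)/def2-SVP, the saddle point's and those of the minima on both sides, the barrier in electronic energy above the separated molecules in the gas phase comes to 13.4 kcal/mol at B3LYP-D3(BJ)/def2-SVP, 16.8 kcal/mol at B3LYP-D3(BJ)/def2-TZVP, 18.9 kcal/mol at M06-2X/6-311+G(d,p), 18.7 kcal/mol at ωB97X-D/6-311+G(d,p) and 19.7 kcal/mol at ωB97M-V/def2-TZVP. The blind forecast of 22.0 kcal/mol for the barrier in electronic energy above the separated molecules at ωB97M-V/def2-TZVP//B3LYP-D3(BJ)/def2-SVP in the gas phase was 2.3 kcal/mol too high.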